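`C[C:6](=O)[NH:2][CH2:9]CO`

Look first at the ring of four reacting atoms at the saddle point of this step, C6, N2, C9 and H9, and keep them in view as you read the reaction: `C[C:6](=O)[NH:2][CH2:9]CO>>[H]/[N:2]=[CH:9]\CO.C[CH:6]=O`. A carbon-hydrogen bond forms, a carbon-hydrogen bond breaks, a carbon-nitrogen bond breaks and a carbon-nitrogen single bond becomes a double bond: this pattern the step shares with the other members of its class, steps that start from one molecule, all from two public data sets, all recomputed at one level. Of a structure only the changing bonds, and which of them have an atom in common, decide on membership; 10 non-hydrogen atoms is the largest member's size. What do you start from? You start from a secondary amide, `C[C:6](=O)[NH:2][CH2:9]CO`. C6 is its carbonyl carbon, and you will find a methyl group and the carbonyl oxygen on it. N2 is the amide nitrogen: it is bonded to C6 and C9, and it carries one hydrogen. And C9? It is a methylene carbon that bears H9, a second hydrogen and a hydroxymethyl group. Which bonds are lost? C9-H9 breaks and N2-C6 breaks, and you are left with two molecules. What is new in them? One is the imine `[H]/[N:2]=[CH:9]\CO`: C9-N2 rises to a double bond, C9 now bears one hydrogen and the hydroxymethyl group, and N2 bears one hydrogen. The other is acetaldehyde, `C[CH:6]=O`: C6-H9 forms, and C6 now bears the former H9, the methyl group and the carbonyl oxygen. One level throughout, B3LYP-D3(BJ)/def2-SVP, gas phase, geometries and harmonic frequencies included; in this class one molecule passes through the saddle point; each barrier is taken from the minimum at the reactant end of the path. To the electronic barrier is added the change in zero-point energy, the energy that a molecule's vibrations keep even at absolute zero. The electronic barrier of this step, 89.1 kcal/mol, becomes 85.3 kcal/mol with zero-point energy: the correction amounts to -3.8 kcal/mol. -4.1 kcal/mol is the median correction over 83 of the class's steps, and -5.1 kcal/mol to -3.6 kcal/mol holds four in five of them; the step told here lies inside that range. For a further step of the class: its electronic barrier less 4.1 kcal/mol, margin 1.0 kcal/mol: enough in at least four of five counted steps. Tried on this step: 89.1 kcal/mol with 4.1 kcal/mol taken off comes to 85.0 kcal/mol; the calculation gives 85.3 kcal/mol: 0.3 kcal/mol off, inside the margin.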